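`c1coc([C:9]#[C:4][CH2:8][B:1]2OCCO2)c1.[CH2:3]=[O:2]`

Which of C9-C3, B1-O2 and C8-B1 have to be made, and which broken, in `c1coc([C:9]#[C:4][CH2:8][B:1]2OCCO2)c1.[CH2:3]=[O:2]>>c1coc([C:9](=[C:4]=[CH2:8])[CH2:3][O:2][B:1]2OCCO2)c1`?

As drawn, from left to right, this step is a propargylboration of an aldehyde, in which the far end of the triple bond takes the carbonyl carbon over a ring of six.

What stands on the left side? One molecule has a furan ring, a ring of five atoms with one oxygen among them. The ring carbon next to that oxygen is bonded to the alkyne carbon C9, and C4 is the partner of C9 in the triple bond. Neither C9 nor C4 carries a hydrogen. C4 is bonded to the methylene carbon C8, and C8 is bonded to the boron atom B1. B1 also carries two oxygens. A two-carbon chain links these oxygens, and the ring closed in this way has five atoms. The other molecule is formaldehyde, with C3 doubly bonded to O2 and two hydrogens on C3.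

What stands on the right side? There is a single molecule. C9, C4 and C8 form an allene, with C8 as its methylene end. C9 bears the furan ring and the methylene carbon C3. C3 is bonded to O2, and O2 is bonded to B1, which has three oxygens and no carbon as its neighbours.

Which bonds are new and which are gone? C9-C3 forms between the alkyne carbon and the formaldehyde carbon. B1-O2 forms as well. C8-B1 breaks: boron passes from C8 to O2.

What becomes of the bonds between these atoms? O2-C3 drops to a single bond. C4-C8 rises to a double bond. C9-C4 is triple on the left side and double on the right.

The geometries come from B3LYP-D3(BJ)/def2-SVP and stay the same at both levels; each reaction energy is taken between the separate, relaxed molecules of the two sides; electronic energies in the gas phase are used throughout.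

From B3LYP/def2-SVP to B3LYP-D3(BJ)/def2-SVP this step's reaction energy goes from -44.1 kcal/mol to -49.7 kcal/mol; that is a shift of -5.6 kcal/mol.

Among the 48 steps counted for this class, the median shift is -5.8 kcal/mol, with eight of ten between -7.3 kcal/mol and -4.4 kcal/mol; this step, one of those counted, lies inside that span.

For a further step in this class, its reaction energy at B3LYP/def2-SVP less 5.8 kcal/mol stands for the one at B3LYP-D3(BJ)/def2-SVP, allowing 1.5 kcal/mol, that span's farthest reach from its median; what the margin covers is the shift's spread among the counted steps, not the error of either level.

This step by the rule: -44.1 kcal/mol less 5.8 kcal/mol comes to -49.9 kcal/mol; at B3LYP-D3(BJ)/def2-SVP the calculation gives -49.7 kcal/mol; the two values lie 0.2 kcal/mol apart, inside the margin; taken over unchanged, the value at B3LYP/def2-SVP would lie 5.6 kcal/mol from the one at B3LYP-D3(BJ)/def2-SVP.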